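`O=[S@@:2](c1ncco1)[O:9][CH2:7][CH:3]=[CH2:4]`

Sulfur S2 carries three groups: a terminal oxygen, a five-membered ring holding nitrogen and oxygen, and O9, which links it to the allyl chain. In that chain C7 is the methylene group on O9, C3 is the inner alkene carbon, and C4 is the terminal methylene end of the double bond. The reaction as drawn is `O=[S@@:2](c1ncco1)[O:9][CH2:7][CH:3]=[CH2:4]>>O=[S@:2](c1ncco1)([CH2:4][CH:3]=[CH2:7])=[O:9]`. As drawn, from left to right, this step is a [2,3] rearrangement of an allyl sulfinate to an allyl sulfone. Comparing the two sides, C4-S2 forms and C7-O9 breaks. C3-C7 rises to a double bond, C4-C3 drops to a single bond, and O9-S2 rises to a double bond. At the transition state the reacting atoms form a ring of five atoms.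

How high does this saddle point stand above the reactant? Does its height stay put when one kind of energy replaces another? Does it stay put when the same structures are taken to other levels? And where does the step end?

What follows is electronic energy at ωB97M-V/def2-TZVP on geometries from B3LYP-D3(BJ)/def2-SVP in the gas phase, with each barrier counted from the reactant at its lowest located minimum, wherever nothing else is named. The calculation finds a barrier of 39.1 kcal/mol above the reactant at its lowest located minimum, in electronic energy at ωB97M-V/def2-TZVP//B3LYP-D3(BJ)/def2-SVP in the gas phase. The zero-point term comes in next, with a barrier of 37.9 kcal/mol above the reactant at its lowest located minimum, in electronic energy with zero-point energy at ωB97M-V/def2-TZVP//B3LYP-D3(BJ)/def2-SVP in the gas phase. Enthalpy is the following kind, at a barrier of 37.6 kcal/mol above the reactant at its lowest located minimum, in enthalpy at ωB97M-V/def2-TZVP//B3LYP-D3(BJ)/def2-SVP in the gas phase. The free energy of activation is the free energy of the saddle point minus that of the reactant, the quantity that enters the rate constant in transition state theory. Free energy itself stands at a barrier of 37.6 kcal/mol above the reactant at its lowest located minimum, in free energy (harmonic, 1 atm) at ωB97M-V/def2-TZVP//B3LYP-D3(BJ)/def2-SVP in the gas phase. A different treatment of the low modes brings a barrier of 38.0 kcal/mol above the reactant at its lowest located minimum, in free energy (low modes after Grimme, 1 atm) at ωB97M-V/def2-TZVP//B3LYP-D3(BJ)/def2-SVP in the gas phase. A change of standard state leaves two further entries, a barrier of 37.6 kcal/mol above the reactant at its lowest located minimum, in free energy (harmonic, 1 M) at ωB97M-V/def2-TZVP//B3LYP-D3(BJ)/def2-SVP in the gas phase and a barrier of 38.0 kcal/mol above the reactant at its lowest located minimum, in free energy (low modes after Grimme, 1 M) at ωB97M-V/def2-TZVP//B3LYP-D3(BJ)/def2-SVP in the gas phase. The same comparison can also start from the level of the geometries: the barrier, counted from the reactant at its lowest located minimum, falls by 1.1 kcal/mol when free energy (low modes after Grimme, 1 M) takes the place of electronic energy at B3LYP-D3(BJ)/def2-SVP in the gas phase.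

The other variable is the level, with the structures held fixed. One set of structures, the saddle point and the minima on both sides as optimised at B3LYP-D3(BJ)/def2-SVP, gives a barrier in electronic energy above the reactant at its lowest located minimum in the gas phase of 38.2 kcal/mol at B3LYP-D3(BJ)/def2-SVP, 31.4 kcal/mol at B3LYP-D3(BJ)/def2-TZVP, 44.3 kcal/mol at ωB97X-D/def2-SVP and 39.1 kcal/mol at ωB97M-V/def2-TZVP. The basis set is what changes in the next comparison: going from B3LYP-D3(BJ)/def2-SVP to B3LYP-D3(BJ)/def2-TZVP//B3LYP-D3(BJ)/def2-SVP, in electronic energy in the gas phase, lowers the barrier, counted from the reactant at its lowest located minimum, by 6.8 kcal/mol. The functional is what changes in the other: going from B3LYP-D3(BJ)/def2-SVP to ωB97X-D/def2-SVP//B3LYP-D3(BJ)/def2-SVP, in electronic energy in the gas phase, raises the barrier, counted from the reactant at its lowest located minimum, by 6.1 kcal/mol.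

There remains the far side of the saddle point, the sulfone `C=CCS(=O)(=O)c1ncco1`. The step shows a reaction energy that comes to -12.3 kcal/mol between the minima at the two ends of the path, in electronic energy at ωB97M-V/def2-TZVP//B3LYP-D3(BJ)/def2-SVP in the gas phase. The same path also has a reaction energy that comes to 1.7 kcal/mol between the minima at the two ends of the path, in electronic energy at B3LYP-D3(BJ)/def2-SVP in the gas phase.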